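`CCOC(=O)[C:3]1=[N:4][C@@H:7](C)[CH2:9]1`

Start with the four-membered ring and name its atoms for yourself: C3, N4, C7 and C9. What sits on them? C3 carries the ethyl ester group and a double bond to N4. C7 carries a methyl group and one hydrogen. C9 is a methylene carbon, joined to both C3 and C7. Next to C3 the ester carbonyl stands outside the ring, and N4 has only its ring neighbours. Here is the reaction as drawn: `CCOC(=O)[C:3]1=[N:4][C@@H:7](C)[CH2:9]1>>CCOC(=O)[C:3](/[N:4]=[CH:7]/C)=[CH2:9]`. As drawn, from left to right, this step is a four-electron ring opening of a 1-azetine.

Now read across the arrow. What is lost? The ring bond C9-C7 breaks. What happens to the bonds that remain? C3-N4 drops to a single bond, C9-C3 rises to a double bond, and N4-C7 rises to a double bond. The ester group stays on C3 and the methyl group stays on C7. Where does that leave the atoms? You have an open chain in which N4 joins C3 to C7, and C9 is a terminal methylene on C3.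

What the drawing leaves open is the path itself: how high the way from ring to chain runs, and where along it the saddle point stands. Two conventions come next. The level is B3LYP-D3(BJ)/def2-SVP in the gas phase and the energies are given in electronic energy, unless something else is named; a barrier is counted from the minimum at the reactant end of the path. By bond order is meant the Wiberg bond order in the IAO basis, by charge the IAO charge.

Keep your eye on the ring carbons C9 and C7 and the bond between them. In the calculation, at 4% of the stretch of the path in which the bonds change the electronic energy at B3LYP-D3(BJ)/def2-SVP in the gas phase is 14.8 kcal/mol above the minimum at the reactant end of the path, with C9-C7 at 1.77 Å (bond order 0.92).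

Where does the transition state lie? The transition state lies at 37% of the stretch of the path in which the bonds change. And how far have the bond changes come at that saddle point? Judged by how far the bond changes have come, the transition state is central. How high does it stand? The calculation gives a barrier of 30.8 kcal/mol in electronic energy above the minimum at the reactant end of the path at B3LYP-D3(BJ)/def2-SVP in the gas phase. Beside that stands a barrier of 33.5 kcal/mol in electronic energy above the minimum at the reactant end of the path at ωB97M-V/def2-TZVP//B3LYP-D3(BJ)/def2-SVP in the gas phase.

Where on the path does C9-C7 reach its midpoint? C9-C7 is half changed at 40% of the stretch of the path in which the bonds change. In how many stages do the bonds change? Along the path the bonds change in one stage.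

Return to C9 and C7 once more. On the computed path, at 51% of the stretch of the path in which the bonds change the electronic energy at B3LYP-D3(BJ)/def2-SVP in the gas phase is 27.2 kcal/mol above the minimum at the reactant end of the path, with C9-C7 at 2.23 Å (bond order 0.35). The point at 51% of that stretch is not the path's end: its energy stands 36.5 kcal/mol above the minimum at the product end of the path. For the whole step the calculation finds a reaction energy of -9.3 kcal/mol in electronic energy between the minima at the two ends of the path at B3LYP-D3(BJ)/def2-SVP in the gas phase.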